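The forecaster thought at once of a hydroxyl group shifting along three carbons. It reasoned that the oxygen would have to bridge two carbons with a third between them. The forecaster argued that both partial carbon-oxygen bonds would be stretched at once in such a four-centre arrangement, and it concluded that the barrier should be high. The forecaster judged that the product would lie well above the reactant, because it expected conjugation to be given up for a cumulated pair of double bonds. The forecaster inferred that the transition state should therefore be late, and that the forming bond would be shorter there than the breaking one.

What can be read off the drawings before any number is asked for? The reactant is `C=[C:1]([OH:8])/[CH:9]=[C:7](\N)O` and the product is `C=[C:1]=[CH:9][C:7](N)(O)[OH:8]`. In the reactant the hydroxyl oxygen O8 is bonded to C1, and C9 stands between C1 and C7. In the product O8 is bonded to C7. So C1-O8 breaks and C7-O8 forms. C7-C9 drops to a single bond, and C1-C9 rises to a double bond. The reacting atoms C1, C9, C7 and O8 make a ring of four atoms at the transition state.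

What has to be known next is where the oxygen stands between its two carbons. The calculation gives lengths of 1.99 Å for C7-O8 and 1.90 Å for C1-O8 at the transition state. Distances alone say nothing on how much bonding remains, and for that a convention is needed: by bond order is meant the Wiberg bond order in the IAO basis, by charge the IAO charge, at B3LYP-D3(BJ)/def2-SVP on the data set's geometries. The calculation then gives a C7-O8 bond order of 0.36 at the transition state and a C1-O8 bond order of 0.43. On how far each has come: C7-O8 has made 37% of its change in bond order, and C1-O8 has made 60% of its change in bond order. And for the pair: on average the two forming and breaking bonds stand at 48% of their change in bond order. What of the carbon skeleton? There the calculation gives a C7-C9 bond order of 1.05 and a C1-C9 bond order of 1.61. How is the charge spread over the ring? The calculation puts 0.48 e on C7, 0.19 e on C1 and -0.65 e on O8.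

How high is the saddle point? Before an energy can be read, its convention must be fixed: barriers are counted from the reactant as the data set optimised it on its own; unless something else is named they are given in electronic energy, in the gas phase, at B3LYP-D3/TZVP. The energies are the RGD1 data set's own, at B3LYP-D3/TZVP; the set assigned the saddle point to this reaction with a trained classifier and reports no path followed from it at a DFT level; bond orders and charges are ours, at B3LYP-D3(BJ)/def2-SVP on the data set's geometries. The calculation gives a barrier of 63.9 kcal/mol in electronic energy at B3LYP-D3/TZVP in the gas phase (above the reactant as the data set optimised it on its own). How do the two sides compare? For that the calculation gives a reaction energy of 19.2 kcal/mol in electronic energy at B3LYP-D3/TZVP in the gas phase (between the molecules of the two sides, each as the data set optimised it on its own). For the back reaction the calculation gives a reverse barrier of 44.7 kcal/mol in electronic energy at B3LYP-D3/TZVP in the gas phase (above the product as the data set optimised it on its own).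

Now the guesses, one at a time. On the height of the climb: the blind forecast of 48.0 kcal/mol for the barrier in electronic energy at B3LYP-D3/TZVP in the gas phase (above the reactant as the data set optimised it on its own) came out 15.9 kcal/mol too low. On the forming bond: the blind forecast of 1.95 Å for C7-O8 at the transition state came out 0.04 Å too short, which counts as a hit. On the breaking bond: the forecast of 2.15 Å for C1-O8 came out 0.25 Å too long. On the place of the saddle point between the two sides: the blind forecast that the transition state would be late does not hold: the saddle point is central.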